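`C[C:8](=O)[C:4](=O)[NH:5]O`

Look at what the two reactions share before you look at what sets them apart. In both, the reactant carries a carbonyl carbon C8 bonded to the amide carbon C4, and C4 is bonded to N5, which bears H5 and a hydroxy group. In both, three bonds change as drawn: C8-H5 forms, N5-H5 breaks, C4-C8 breaks. The four reacting atoms make a ring of four at the saddle point, and one product, `O=C=NO`, is common to both.

What is changed? Only the group on C8. In `C[C:8](=O)[C:4](=O)[NH:5]O>>C[CH:8]=O.O=[C:4]=[N:5]O` it is a methyl group; in `O=[CH:8][C:4](=O)[NH:5]O>>O=[CH2:8].O=[C:4]=[N:5]O` it is a hydrogen. Where does that group sit? Directly on a reacting atom: C8 gives up its bond to C4 and takes on H5. That leaves you with questions. How high is the barrier in each case? Which bonds at the saddle point respond to the group on C8? Where does each step come out in energy?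

A word on conventions: energies are given in electronic energy at B3LYP-D3/TZVP in the gas phase, unless something else is named, and a barrier is counted from the reactant as the data set optimised it on its own. The energies are the RGD1 data set's own, at B3LYP-D3/TZVP; the set assigned each saddle point to its reaction with a trained classifier and reports no path followed from any of them at a DFT level; bond orders and charges are ours, at B3LYP-D3(BJ)/def2-SVP on the data set's geometries.

Now the barriers. The calculation gives this result: the barrier in electronic energy at B3LYP-D3/TZVP in the gas phase (above the reactant as the data set optimised it on its own) of the methyl member and that of the hydrogen member lie 0.7 kcal/mol apart, which counts as about the same.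

Turn to the two saddle points, and note that by bond order is meant the Wiberg bond order in the IAO basis, at B3LYP-D3(BJ)/def2-SVP on the data set's geometries. The varied group stands on C8. The bond to ask about next is C4-C8, the carbon-carbon bond that C8 gives up. How long is it at each saddle point? According to the calculation, C4-C8 at the transition state of the hydrogen member, 2.07 Å, is shorter than that bond at the transition state of the methyl member, 2.16 Å. And the other bond at C8, the one to H5? For the methyl member the saddle point shows lengths of 1.45 Å for C8-H5 and 1.27 Å for N5-H5 and 2.16 Å for C4-C8 at the transition state of the methyl member. For the hydrogen member it shows lengths of 1.43 Å for C8-H5 and 1.30 Å for N5-H5 and 2.07 Å for C4-C8 at the transition state of the hydrogen member. Set side by side, the two members are about the same in the C8-H5 distance, the N5-H5 distance, the mean share of their change in bond order that the three forming and breaking bonds have made and the synchronicity, all at the transition state.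

How do the two bonds at C8 compare within each saddle point? From the bond orders, at the transition state of the methyl member, C8-H5 is less advanced than C4-C8. Likewise, at the transition state of the hydrogen member, C4-C8 is further along than C8-H5. Where does the saddle point stand between the two sides? The calculation finds that the transition state is central in both members.

One question is left: what does each step cost overall? The calculation finds that the reaction energy in electronic energy at B3LYP-D3/TZVP in the gas phase (between the molecules of the two sides, each as the data set optimised it on its own) for the hydrogen member, 28.9 kcal/mol, and that for the methyl member, 29.3 kcal/mol, are about the same.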